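The bonds to be made in `CC(C)/[CH:5]=[S+:1]/[O-:6].COC(=O)O[CH:7]=[CH2:9]>>COC(=O)O[C@@H:7]1[O:6][S:1][C@H:5](C(C)C)[CH2:9]1` are C5-C9 and O6-C7. C5 carries the isopropyl group and C9 is the methylene end of the alkene, while C7 carries the methoxycarbonyloxy group and O6 is the oxygen on sulfur. C5-S1 and C9-C7, drawn double on the left, each drop to a single bond on the right, and the atoms C5, S1, O6, C7 and C9 end up in a ring of five atoms. The step drawn here, read from left to right, is a 1,3-dipolar cycloaddition of a sulfine (a thiocarbonyl oxide) to an alkene. This sulfine has two forms, and this step starts from the one with the larger group on carbon across from the oxygen; its barrier and reaction energy count from that form alone. The transition state of this step is the endo one, with the reacting atoms in a ring of five atoms.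

What does "the barrier" of this saddle point amount to? From which point on the path is it counted, and how far does its value move when the method for the energy changes over the same geometries? An answer needs a convention: unless something else is named, an energy here is an electronic energy at ωB97M-V/def2-TZVP on geometries from B3LYP-D3(BJ)/def2-SVP in the gas phase and a barrier is counted from the separated molecules. Under that convention the calculation arrives at a 17.6 kcal/mol barrier in electronic energy above the separated molecules at ωB97M-V/def2-TZVP//B3LYP-D3(BJ)/def2-SVP in the gas phase.

The path also holds a minimum at its reactant end, the complex of the two partners, and that minimum is a starting point of its own. Measured from there, the same saddle point stands at a 22.8 kcal/mol barrier in electronic energy above the complex of the two partners at ωB97M-V/def2-TZVP//B3LYP-D3(BJ)/def2-SVP in the gas phase. The distance between the two starting points has its own figure at the level of the geometries: counted from the complex of the two partners the barrier in electronic energy at B3LYP-D3(BJ)/def2-SVP in the gas phase is 8.9 kcal/mol higher than counted from the separated molecules. One caution: in a basis of this size each partner borrows the other's basis functions once the two are close, which lowers the complex and the transition state by a few kcal/mol against the separated molecules (basis-set superposition).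

Now the structures stay fixed, while the method for the energy changes. Keeping the structures of the saddle point and of the minima on both sides as B3LYP-D3(BJ)/def2-SVP gave them, the barrier in electronic energy above the separated molecules in the gas phase is 6.7 kcal/mol at B3LYP-D3(BJ)/def2-SVP, 11.4 kcal/mol at M06-2X/6-311+G(d,p), 9.4 kcal/mol at M06-2X/6-31G(d), 17.4 kcal/mol at M06-2X/def2-TZVP and 17.6 kcal/mol at ωB97M-V/def2-TZVP. Against the level of the geometries, each of the other results has a shift of its own. With B3LYP-D3(BJ)/def2-SVP as the reference, M06-2X/6-31G(d)//B3LYP-D3(BJ)/def2-SVP gives a barrier, counted from the separated molecules, that is 2.7 kcal/mol higher, in electronic energy in the gas phase. With B3LYP-D3(BJ)/def2-SVP as the reference, M06-2X/6-311+G(d,p)//B3LYP-D3(BJ)/def2-SVP gives a barrier, counted from the separated molecules, that is 4.7 kcal/mol higher, in electronic energy in the gas phase. With B3LYP-D3(BJ)/def2-SVP as the reference, M06-2X/def2-TZVP//B3LYP-D3(BJ)/def2-SVP gives a barrier, counted from the separated molecules, that is 10.7 kcal/mol higher, in electronic energy in the gas phase.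

Where does the step lead? The path ends at a -41.1 kcal/mol reaction energy in electronic energy between the minima at the two ends of the path at B3LYP-D3(BJ)/def2-SVP in the gas phase. The same path shows a -35.4 kcal/mol reaction energy in electronic energy between the minima at the two ends of the path at ωB97M-V/def2-TZVP//B3LYP-D3(BJ)/def2-SVP in the gas phase.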